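`Clc1ccc([N:3]=[C:2]=[N:4]c2ccc(Cl)cc2)cc1.[O:8]=[CH:5][OH:9]`

A para-chlorophenyl group sits on each of the two nitrogens N3 and N4 of the carbodiimide `Clc1ccc([N:3]=[C:2]=[N:4]c2ccc(Cl)cc2)cc1`, and the carbon between them, C2, bears no other group. Its partner is formic acid, `[O:8]=[CH:5][OH:9]`, in which O8 is the doubly bound oxygen on C5 and O9 is the hydroxyl oxygen that carries H9. The two molecules appear on the product side as one, `Clc1ccc([NH:3]/[C:2](=[N:4]/c2ccc(Cl)cc2)[O:8][CH:5]=[O:9])cc1`. As drawn, from left to right, this step is an addition of a carboxylic acid to a carbodiimide over a ring of six, giving the O-acylisourea. Two bonds are new in the product, and both join atoms of different starting molecules. C2-O8 forms between the central carbon of the carbodiimide and the doubly bound oxygen of the acid. N3-H9 forms at one of the two nitrogens, the one that takes the hydrogen of the acid. One bond is gone: O9-H9 breaks at the hydroxyl oxygen. In the drawing N3-C2 drops to a single bond. On the acid side O8-C5 drops to a single bond and C5-O9 rises to a double bond, so the two oxygens exchange roles in the drawing: O8 is now the bridge between C2 and C5, and O9 is the doubly bound oxygen of a formyl group on that bridge. The two nitrogens, alike in the carbodiimide, differ in the product: N3 bears the former H9, and N4 bears no hydrogen. The class is one in which two molecules become one; everything here is at B3LYP-D3(BJ)/def2-SVP in the gas phase, the geometries and harmonic frequencies too; each reaction energy is the difference between the separate, relaxed molecules of the two sides: what the product side has, less what the reactant side has. The electronic reaction energy of this step, -18.6 kcal/mol, becomes -15.8 kcal/mol with zero-point energy: the correction amounts to +2.8 kcal/mol. Every vibration keeps some energy even at absolute zero, its zero-point energy, and the correction is the change of that energy; two molecules end as one, so free motion has turned into further vibrations, and the product side holds more zero-point energy. Leaving the class aside and counting all 30,156 computed steps in which two molecules become one, none larger than 28 non-hydrogen atoms, +4.5 kcal/mol is the median correction, and from +3.4 kcal/mol to +5.6 kcal/mol lie four in five; for a step whose class is not counted, that gives the rule by the count of molecules: electronic reaction energy plus 4.5 kcal/mol, margin 1.1 kcal/mol. That margin comes from the classes counted, most of them cycloadditions, and holds less often outside them. In this class by itself 71 steps are counted: a median correction of +2.7 kcal/mol, with four in five from +2.5 kcal/mol to +3.0 kcal/mol; the step told here stands inside that range. Knowing the class sharpens the estimate: add 2.7 kcal/mol to the electronic reaction energy of a further step to reach the one with zero-point energy, margin 0.3 kcal/mol (how far that range reaches from its median: at least four in five of the counted steps stay within that margin); what the margin covers is the correction's spread, not the error of a reaction energy. On this step, by the count of molecules alone, -18.6 kcal/mol plus 4.5 kcal/mol gives -14.1 kcal/mol, which lies 1.7 kcal/mol from the computed -15.8 kcal/mol: outside the count's margin of 1.1 kcal/mol. By the class's rule the estimate is -18.6 kcal/mol plus 2.7 kcal/mol, or -15.9 kcal/mol: a gap of 0.1 kcal/mol to the computed -15.8 kcal/mol, inside that rule's margin of 0.3 kcal/mol; of the two the class's rule lands nearer.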